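The forecaster could see the structures, the list of bonds that change, and the method and medium that were to be used. It saw no energy, no distance and no bond order. The starting molecule is `C[CH2:5][O:7][CH2:8][NH:9]O`, a chain in which the ethyl carbon C5 is bonded to O7, O7 to the methylene carbon C8, and C8 to N9, which carries a hydroxyl group. The products are `[O:7]=[CH2:8]` and `C[CH2:5][NH:9]O`.

What has to happen can be read off these drawings. C5-N9 forms, C5-O7 breaks and C8-N9 breaks. The bond between C8 and O7 is drawn single in the reactant and double in formaldehyde. The four atoms C5, O7, C8 and N9 make up a ring of four atoms at the transition state.

How high should the barrier be? The forecaster reasoned that a saturated carbon would have to take up nitrogen while it gives up oxygen inside this small ring. It expected the geometry to be awkward and the shifts of electrons to be poorly coupled. The forecaster thought that the hydroxyl group on N9 would weaken the nitrogen as a nucleophile somewhat, and that the new carbonyl bond would be only partly made at the top. The forecaster concluded that the barrier should be very high for a neutral shift of an alkyl group between two heteroatoms.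

What should the transition state look like? The forecaster pictured a long C5-N9 contact, since nitrogen would only have started to bind the migrating carbon. It expected C8-N9 to be stretched and partly broken while the carbonyl develops. The forecaster judged that both changes would stand near their midpoint, so that the saddle point would be central.

Now the geometry that the calculation gives. The saddle point shows 2.18 Å for C5-N9 and 2.25 Å for C5-O7 and 1.48 Å for C8-N9 at the transition state. For the two bonds that break, the starting values are a C5-O7 distance of 1.42 Å at the reactant end of the path and a C8-N9 distance of 1.45 Å. The new bond ends at a C5-N9 distance of 1.46 Å at the product end of the path.

How far has each bond come at the top? A word on the measures: the charges are IAO charges and the bond orders are of Wiberg's kind, in the IAO basis, at B3LYP-D3(BJ)/def2-SVP. The calculation finds that C5-O7 stands at 62% of its change in bond order at the transition state, and that C5-N9 stands at 39% of its change in bond order. For the third bond, C8-N9 stands at 12% of its change in bond order. Set side by side, the bond order of C8-N9 at the transition state, 0.92, is larger than that of C5-O7, 0.36. The bond that becomes the carbonyl shows a bond order of 1.15 for C8-O7 at the transition state. Over all of them, the three forming and breaking bonds have made 38% of their change in bond order on average.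

Where does the charge go? At the oxygen the calculation gives O7 with a charge of -0.40 e at the reactant end of the path and then O7 with a charge of -0.61 e at the transition state. At the nitrogen it gives N9 with a charge of -0.25 e at the reactant end of the path and then N9 with a charge of -0.11 e at the transition state.

In what sequence do the bonds move? As for the release of formaldehyde, along the path C8-N9 lags behind C5-O7, and along the path C5-N9 changes before C8-N9. There is no intermediate: the path runs in one stage.

The energies come next, and their convention is this: energies are given in electronic energy at ωB97M-V/def2-TZVP//B3LYP-D3(BJ)/def2-SVP in the gas phase, unless something else is named, and a barrier is counted from the minimum at the reactant end of the path. The calculation gives a barrier of 71.0 kcal/mol in electronic energy above the minimum at the reactant end of the path at ωB97M-V/def2-TZVP//B3LYP-D3(BJ)/def2-SVP in the gas phase. For the whole step it gives a reaction energy of 7.7 kcal/mol in electronic energy between the minima at the two ends of the path at ωB97M-V/def2-TZVP//B3LYP-D3(BJ)/def2-SVP in the gas phase.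

The verdicts can now be taken item by item. On the bond to nitrogen that forms: the blind forecast of 2.10 Å for C5-N9 at the transition state came out 0.08 Å too short, which counts as a hit. On the bond to nitrogen that breaks: the forecast of 1.95 Å for C8-N9 came out 0.47 Å too long. On the place of the saddle point along the path: the blind forecast that the transition state would be central does not hold: the saddle point is early. On the height of the barrier: the blind forecast of 52.0 kcal/mol for the barrier in electronic energy above the minimum at the reactant end of the path at ωB97M-V/def2-TZVP//B3LYP-D3(BJ)/def2-SVP in the gas phase came out 19.0 kcal/mol too low.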